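Exam question: how does the step `Br[C:4]#[N+:6][O-:1].COC[C:2](C)=[S:8]>>COC[C@:2]1(C)[O:1][N:6]=[C:4](Br)[S:8]1` run along its path, from the two reactants to the ring, and how high is its barrier?

The ring in which the bonds change has five atoms: O1, N6, C4, S8 and C2. Three of them come from `[O-:1][N+:6]#[C:4]Br`, where O1 is bonded to N6 and N6 is triple-bonded to C4; O1 carries the formal negative charge, N6 the formal positive charge, and C4 also bears the bromine atom. The other two come from `COC[C:2](C)=[S:8]`, where C2 is double-bonded to S8 and also bears a methyl group and a methoxymethyl group. O1 and C4 are the two ends of the three-atom chain, and C2 and S8 are the two ends of the double bond, so each end of the chain can bond to one end of the double bond. Two bonds form, C4-S8 and O1-C2, and they give `COC[C@:2]1(C)[O:1][N:6]=[C:4](Br)[S:8]1`. S8-C2 drops to a single bond, and C4-N6 is drawn as a double bond in that structure, with the bromine atom still on C4.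

The step drawn here, read from left to right, is a 1,3-dipolar cycloaddition of a nitrile oxide to a thiocarbonyl group. Along the path the bonds change in one stage.

What remains open is the position and the energy of the transition state. Numbers come next, and they need a convention. What follows is electronic energy at B3LYP-D3(BJ)/def2-SVP in the gas phase wherever nothing else is named, with each barrier counted from the complex of the two partners. Charges are IAO charges and bond orders are Wiberg bond orders in the IAO basis.

The path is followed from the reactant end, and the atoms to watch are the two pairs C4 and S8, O1 and C2. 3% into the stretch of the path in which the bonds change, the electronic energy at B3LYP-D3(BJ)/def2-SVP in the gas phase stands at 3.8 kcal/mol above the complex of the two partners; C4-S8 is 2.83 Å long (bond order 0.06), O1-C2 is 2.63 Å long (0.06).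

Where does the transition state lie? The transition state comes at 28% of the stretch of the path in which the bonds change.

How far have the two forming bonds changed there? The two forming bonds have made 20% of their change in bond order at the transition state, on average: by that measure (under 40% early, over 60% late) it is early; where it lies on the way, in per cent of the stretch, is another measure.

And how high does it stand? The calculation gives a 5.9 kcal/mol barrier in electronic energy above the complex of the two partners at B3LYP-D3(BJ)/def2-SVP in the gas phase. Beside it stands an 8.1 kcal/mol barrier in electronic energy above the complex of the two partners at ωB97M-V/def2-TZVP//B3LYP-D3(BJ)/def2-SVP in the gas phase.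

Turn again to C4-S8 and O1-C2 on the product side of the transition state. 49% into the stretch of the path in which the bonds change, the electronic energy at B3LYP-D3(BJ)/def2-SVP in the gas phase stands at 2.2 kcal/mol above the complex of the two partners; C4-S8 is 2.30 Å long (bond order 0.50), O1-C2 is 2.15 Å long (0.37). The point at 49% of that stretch is not the path's end: its energy stands 41.2 kcal/mol above the minimum at the product end of the path. The step has a reaction energy in electronic energy between the minima at the two ends of the path at B3LYP-D3(BJ)/def2-SVP in the gas phase that comes to -39.0 kcal/mol. B3LYP-D3(BJ)/def2-SVP puts this step's reaction energy too high: on the same geometries ωB97M-V/def2-TZVP gives -48.6 kcal/mol.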